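`CC(=O)O/[CH:8]=[CH:5]/[CH:4]=[CH2:2].C[C:9]#[C:7]C#N`

An acetoxy or a methyl group sits on C8, a terminal carbon of the diene, and a cyano group sits on C7 of the alkyne. The two dienes are the acetoxy diene `C=C/C=C/OC(C)=O` and the methyl diene `C=C/C=C/C`, and both meet the same alkyne, `CC#CC#N`. The reaction of the acetoxy member, as drawn, is `CC(=O)O/[CH:8]=[CH:5]/[CH:4]=[CH2:2].C[C:9]#[C:7]C#N>>CC(=O)O[C@H:8]1[CH:5]=[CH:4][CH2:2][C:9](C)=[C:7]1C#N`. The diene runs from its methylene end C2 through C4 and C5 to C8, and the varied group stands on an atom that gains a bond. On the alkyne, C9 bears a methyl group. Two bonds form, C2-C9 and C8-C7, so a ring of six atoms closes, and C4-C5 rises to a double bond, while C2-C4 and C5-C8 drop to single bonds and C7-C9 drops from a triple to a double bond.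

The forecaster reasoned that the cyano group would make the alkyne the partner that accepts electrons, and that the diene would donate them. It reasoned that whatever raised the highest occupied orbital of the diene would lower the barrier. The forecaster thought an oxygen lone pair on C8 would donate more effectively than a methyl group. The forecaster thought the acyl group would pull some density back from that oxygen, but the acetoxy group was expected to remain the better donor. The acetoxy diene was expected to have the lower barrier, and the forecaster also guessed the size of the gap.

Throughout, unless something else is named, barriers are counted from the separated molecules and given in electronic energy, in the gas phase, at ωB97M-V/def2-TZVP//B3LYP-D3(BJ)/def2-SVP. The blind forecast that the acetoxy member would have the lower barrier holds: the barrier in electronic energy above the separated molecules at ωB97M-V/def2-TZVP//B3LYP-D3(BJ)/def2-SVP in the gas phase for the acetoxy member, 19.0 kcal/mol, is lower than that for the methyl member, 22.1 kcal/mol. As for the size of the gap, the blind forecast of 2.5 kcal/mol for the gap by which the acetoxy member would lie below the other, both barriers taken in electronic energy above the separated molecules at ωB97M-V/def2-TZVP//B3LYP-D3(BJ)/def2-SVP in the gas phase, came out 0.6 kcal/mol too small, which counts as a hit. From one member to the other, the barrier in electronic energy above the separated molecules at ωB97M-V/def2-TZVP//B3LYP-D3(BJ)/def2-SVP in the gas phase of the acetoxy member lies 3.1 kcal/mol below that of the methyl member.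

The transition states come next, one forming bond at a time. For the bonds, the bond orders are of Wiberg's kind, in the IAO basis, at B3LYP-D3(BJ)/def2-SVP. The varied group stands on C8, and the bond to ask about next is the one that C8 makes to the cyano-bearing C7. C8-C7 at the transition state of the methyl member, 2.66 Å, is longer than that bond at the transition state of the acetoxy member, 2.57 Å. At the methylene end, C2-C9 at the transition state of the acetoxy member, 2.11 Å, is longer than that bond at the transition state of the methyl member, 2.06 Å. Within the acetoxy member, C2-C9 is further along than C8-C7 at the transition state of the acetoxy member; within the methyl member, C2-C9 is further along than C8-C7 at the transition state of the methyl member. The transition state is early in both members, and the two members are about the same in the mean share of their change in bond order that the two forming bonds have made and the synchronicity, all at the transition state. At the product end, the reaction energy in electronic energy between the separate, relaxed molecules of the two sides at ωB97M-V/def2-TZVP//B3LYP-D3(BJ)/def2-SVP in the gas phase for the methyl member, -63.1 kcal/mol, and that for the acetoxy member, -63.5 kcal/mol, are about the same.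

Does the C8-C7 distance at the transition state go along with the barrier?

In this pair the lower barrier in electronic energy above the separated molecules at ωB97M-V/def2-TZVP//B3LYP-D3(BJ)/def2-SVP in the gas phase goes with the shorter C8-C7 distance at the transition state.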